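In `O=[N+]([O-])c1ccc([N:2]2[C:9](=O)[CH2:8][CH2:3]2)cc1>>O=[N+]([O-])c1ccc([N:2]=[C:9]=O)cc1.[CH2:8]=[CH2:3]` the bonds to be broken are C8-C9 and C3-N2, and the bonds to be made double are C8-C3 and N2-C9. As drawn, from left to right, this step is a [2+2] cycloreversion of a beta-lactam to an alkene and an isocyanate. The reactant holds a four-membered ring of four atoms in sequence: the amide nitrogen N2, the carbonyl carbon C9, the methylene carbon C8 and the methylene carbon C3, which closes back onto N2. N2 carries no hydrogen and bears a phenyl ring with a nitro group in the para position. C9 bears the carbonyl oxygen outside the ring. C8 and C3 each bear two hydrogens and no other substituent. C8-C9 and C3-N2 are opposite edges of the ring. With both gone, C8-C3 rises to a double bond, and the two methylene carbons make up ethene. N2-C9 rises to a double bond in the second product, where C9 now bears two double bonds, one to N2 and one to oxygen, and N2 bears the aryl ring as its one other neighbour. The geometries come from B3LYP-D3(BJ)/def2-SVP; the barriers, electronic energies in the gas phase, count from the reactant at its lowest located minimum. At B3LYP-D3(BJ)/def2-SVP this step's barrier is 57.8 kcal/mol, at B3LYP-D3(BJ)/def2-TZVP 52.9 kcal/mol: a move by -4.9 kcal/mol. Over 43 steps of the class, computed alike, that change has a median of -4.8 kcal/mol; its middle eight tenths run from -5.3 kcal/mol to -4.2 kcal/mol: this step lies inside that span. For a next step of this class computed alike, add the class's median to its barrier at B3LYP-D3(BJ)/def2-SVP and allow 0.6 kcal/mol either way for the barrier at B3LYP-D3(BJ)/def2-TZVP: it held in eight of ten or more of these steps. 4.9 kcal/mol is this step's miss with nothing added, 0.1 kcal/mol its miss with the median added (57.8 kcal/mol gives 53.0 kcal/mol, against 52.9 kcal/mol at B3LYP-D3(BJ)/def2-TZVP); the second is within the allowance. This step is itself among the 43 steps counted.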